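The bonds to be made and broken are read from the reaction as drawn: `CC(=O)[N-:1][N+:8](C)=[CH2:2].CN(C)[CH:4]=[CH2:7]>>CC(=O)[N:1]1[N:8](C)[CH2:2][C@H:4](N(C)C)[CH2:7]1`. As drawn, from left to right, this step is a 1,3-dipolar cycloaddition of an azomethine imine to an alkene. Two bonds form, C2-C4 and N1-C7, and each joins an end of one molecule to an end of the other. C2-N8 drops to a single bond, and C4-C7 drops to a single bond. The left-hand molecule is an open chain of three atoms, N1, N8 and C2. N1 carries the formal negative charge and an acetyl group; N8 carries the formal positive charge and a methyl group; C2 is a methylene end with two hydrogens, double-bonded to N8. The right-hand molecule is an alkene with a dimethylamino group on C4, which also bears one hydrogen, while C7 is a methylene end with two hydrogens. The product is a neutral, saturated five-membered ring containing two adjacent nitrogen atoms, a pyrazolidine. The formal charges on N1 and N8 are absent on the product side. C2 and C7 are ring methylene groups, and C4 carries the dimethylamino group between them as a stereocentre of the configuration drawn. Electronic energies in the gas phase are used throughout; the geometries come from B3LYP-D3(BJ)/def2-SVP and stay the same at both levels; a reaction energy is the difference between the separate, relaxed molecules of the two sides. At B3LYP-D3(BJ)/def2-SVP this step's reaction energy is -39.4 kcal/mol; at ωB97M-V/def2-TZVP it is -42.4 kcal/mol, a shift of -3.0 kcal/mol. Among the 238 steps counted for this class, the shift has its median at -1.9 kcal/mol; -2.9 kcal/mol to -0.7 kcal/mol holds eight of ten; this step is among those counted and lies under that span. As to a further step of the class, the reaction energy at ωB97M-V/def2-TZVP is estimated as the one at B3LYP-D3(BJ)/def2-SVP less 1.9 kcal/mol, allowing 1.2 kcal/mol (how far the span above reaches from its median); it is the shift's spread that the margin measures: how near either level comes to the true value is another matter. This step by the rule: -39.4 kcal/mol less 1.9 kcal/mol comes to -41.3 kcal/mol, against -42.4 kcal/mol at ωB97M-V/def2-TZVP, a gap of 1.1 kcal/mol, inside the margin; a step beyond the span's end nearer the median can still lie inside the margin, which is the span's longer side.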